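Let's begin with what the drawing tells you, before any energy comes in. Take one molecule, `[CH:2]#[N+:1][CH2-:4]`. C2 carries a single hydrogen and a triple bond to N1, N1 has a formal positive charge, and C4 is a methylene end with a formal negative charge. Now the other molecule, `COC(=O)[C:7]#[N:6]`. C7 carries the ester group and a triple bond to N6, and N6 has nothing else attached. What do these two make? Look at the product, `COC(=O)[C:7]1=[N:6][CH2:4][N:1]=[CH:2]1`. Two new bonds appear, C2-C7 and C4-N6, and they close a ring of five atoms: C2, C7, N6, C4 and N1. The ester group stays on C7.

As drawn, from left to right, this step is a 1,3-dipolar cycloaddition of a nitrile ylide to a nitrile.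

So how high is the barrier of this step? Which energy do you mean when you say "barrier", and where do you start counting? Let's fix a convention: barriers are counted from the separated molecules; unless something else is named they are given in electronic energy, in the gas phase, at ωB97M-V/def2-TZVP//B3LYP-D3(BJ)/def2-SVP. On that footing, the saddle point stands at a 2.7 kcal/mol barrier in electronic energy above the separated molecules at ωB97M-V/def2-TZVP//B3LYP-D3(BJ)/def2-SVP in the gas phase.

Now walk through the kinds of energy, one at a time. Zero-point energy is the natural next stop, and there the step has a 4.3 kcal/mol barrier in electronic energy with zero-point energy above the separated molecules at ωB97M-V/def2-TZVP//B3LYP-D3(BJ)/def2-SVP in the gas phase. What is the enthalpy of activation? It is the heat content of the saddle point minus that of the reactants, with vibrations and thermal motion counted in. For this step you get a 3.7 kcal/mol barrier in enthalpy above the separated molecules at ωB97M-V/def2-TZVP//B3LYP-D3(BJ)/def2-SVP in the gas phase. Move on to free energy, and the step shows a 15.5 kcal/mol barrier in free energy (harmonic, 1 atm) above the separated molecules at ωB97M-V/def2-TZVP//B3LYP-D3(BJ)/def2-SVP in the gas phase. What about the low modes? Their treatment brings you to a 16.1 kcal/mol barrier in free energy (low modes after Grimme, 1 atm) above the separated molecules at ωB97M-V/def2-TZVP//B3LYP-D3(BJ)/def2-SVP in the gas phase. And the standard state? Switch it, and you find a 13.6 kcal/mol barrier in free energy (harmonic, 1 M) above the separated molecules at ωB97M-V/def2-TZVP//B3LYP-D3(BJ)/def2-SVP in the gas phase. With both choices made, the step has a 14.2 kcal/mol barrier in free energy (low modes after Grimme, 1 M) above the separated molecules at ωB97M-V/def2-TZVP//B3LYP-D3(BJ)/def2-SVP in the gas phase.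

Now the other question: where does your count begin? Everything so far started from the separated molecules. But the two partners also form a complex, and that gives you a second zero. From there the calculation finds an 8.4 kcal/mol barrier in electronic energy above the complex of the two partners at ωB97M-V/def2-TZVP//B3LYP-D3(BJ)/def2-SVP in the gas phase. How far apart do the two zeros lie? Counted from the complex of the two partners the barrier in electronic energy at B3LYP-D3(BJ)/def2-SVP in the gas phase is 6.6 kcal/mol higher than counted from the separated molecules. One caution: in a basis of this size each partner borrows the other's basis functions once the two are close, which lowers the complex and the transition state by a few kcal/mol against the separated molecules (basis-set superposition).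

Where does the step lead, then? The step has a reaction energy of -63.9 kcal/mol in electronic energy between the minima at the two ends of the path at ωB97M-V/def2-TZVP//B3LYP-D3(BJ)/def2-SVP in the gas phase. You also get a reaction energy of -59.8 kcal/mol in electronic energy between the minima at the two ends of the path at B3LYP-D3(BJ)/def2-SVP in the gas phase.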